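Student: How high is the barrier when ethanol hands the elements of water to formamide, and what does the transition state look like?

Tutor: Let me begin with what a forecaster thought who saw only the drawn structures. The forecaster pictured a single cyclic transfer in which the alcohol would be taken apart across the carbonyl group. The forecaster reasoned that the hydrogen to be removed sits on an ordinary methyl group with no help from a neighbour, and that the carbon-oxygen bond to be cut belongs to a plain alkyl alcohol. It reasoned further that the amide would give up the delocalisation of its nitrogen lone pair once the carbonyl carbon became tetrahedral. The forecaster concluded that the products should lie above the reactant complex, and that the saddle point should therefore look like the products. From that it expected a strongly stretched carbon-oxygen bond in the alcohol, and it expected the hydrogen to be shared between its carbon and the carbonyl oxygen. With unactivated bonds and a costly product, the forecaster expected a very demanding climb.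

Now the structures themselves. The reaction is `[CH3:7][CH2:5][OH:8].N[CH:4]=[O:6]>>[CH2:7]=[CH2:5].N[CH:4]([OH:6])[OH:8]`. To fix the names, partner A is `N[CH:4]=[O:6]`, which bears C4 and O6, and partner B is `[CH3:7][CH2:5][OH:8]`, which bears H7, C5, C7 and O8. Four bonds change as drawn. O8-C4 forms and H7-O6 forms. C7-H7 breaks and C5-O8 breaks. What remains of the alcohol is `[CH2:7]=[CH2:5]`, and the amide becomes `N[CH:4]([OH:6])[OH:8]`. The reacting atoms H7, C7, C5, O8, C4 and O6 close a ring of six atoms at the transition state.

What does that ring look like at the saddle point? The calculation gives lengths of 1.78 Å for O8-C4 and 1.20 Å for H7-O6 and 1.43 Å for C7-H7 and 1.88 Å for C5-O8 at the transition state. For reference, the alcohol begins with a C7-H7 distance of 1.10 Å at the reactant end of the path and a C5-O8 distance of 1.41 Å. The saddle point has a single imaginary frequency of 1358i cm-1. In that mode, C7-H7 makes up 51% of the stretching of the four forming and breaking bonds in the imaginary mode, and H7-O6 makes up 46% of the stretching of the four forming and breaking bonds in the imaginary mode.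

How far have the bonds come? A word on definitions: the charges are IAO charges and the bond orders are of Wiberg's kind, in the IAO basis, at B3LYP-D3(BJ)/def2-SVP. On that measure, the four forming and breaking bonds have made 55% of their change in bond order on average at the transition state. For the hydrogen, C7-H7 and H7-O6 are about equally far along at the transition state. For the hydroxyl group, C5-O8 and O8-C4 are about equally far along at the transition state. As for the course of events, along the path the bonds change in one stage.

Now the energies, and again a convention comes with them: unless something else is named, an energy here is an electronic energy at ωB97M-V/def2-TZVP on geometries from B3LYP-D3(BJ)/def2-SVP in the gas phase, and a barrier is counted from the complex of the two partners. The calculation gives a barrier of 71.2 kcal/mol in electronic energy above the complex of the two partners at ωB97M-V/def2-TZVP//B3LYP-D3(BJ)/def2-SVP in the gas phase. For the step as a whole it gives a reaction energy of 23.0 kcal/mol in electronic energy between the minima at the two ends of the path at ωB97M-V/def2-TZVP//B3LYP-D3(BJ)/def2-SVP in the gas phase. Where does the cost sit? Splitting the saddle point into its two distorted molecules, the calculation finds that the 17.5 kcal/mol of electronic energy to distort partner A, the 63.6 kcal/mol of electronic energy to distort partner B and the electronic interaction energy of -22.9 kcal/mol between them add up to the barrier of 58.2 kcal/mol in electronic energy above the separated molecules at B3LYP-D3(BJ)/def2-SVP in the gas phase.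

That leaves the guesses, one by one. On the height of the climb, the blind forecast of 58.0 kcal/mol for the barrier in electronic energy above the complex of the two partners at ωB97M-V/def2-TZVP//B3LYP-D3(BJ)/def2-SVP in the gas phase came out 13.2 kcal/mol too low. On the place of the saddle point along the path, the blind forecast that the transition state would be late does not hold: the saddle point is central. On the bond to the hydrogen, the blind forecast of 1.35 Å for C7-H7 at the transition state came out 0.08 Å too short, which counts as a hit. On the bond to the hydroxyl oxygen, the forecast of 2.05 Å for C5-O8 came out 0.17 Å too long.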